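The bonds to be made in `C1CC1[N+:6](=[CH2:5])[O-:2].C[C:9]#[C:7]c1ccccn1>>C[C:9]1=[C:7](c2ccccn2)[O:2][N:6](C2CC2)[CH2:5]1` are C5-C9 and O2-C7. On the left stands `[CH2:5]=[N+:6]([O-:2])C1CC1`: C5 is a methylene end doubly bonded to N6, N6 carries the positive charge and the cyclopropyl group, and O2, also on N6, carries the negative charge. Its partner `C[C:9]#[C:7]c1ccccn1` has a carbon-carbon triple bond, C9-C7, with a methyl group on C9 and a pyridine ring on C7. As drawn, from left to right, this step is a 1,3-dipolar cycloaddition of a nitrone to an alkyne. Once C5 is joined to C9 and O2 to C7, a five-membered ring closes, made up of O2, N6, C5, C9 and C7. In the same step C5-N6 drops to a single bond and C9-C7 drops to a double bond.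

The saddle point and the minima on both sides were optimised at B3LYP-D3(BJ)/def2-SVP, in gas phase, and each other level named in this text is a single point on those geometries. At the saddle point the reacting atoms form a ring of five atoms. How high is the barrier to reach it, and how much does that number differ from level to level? Unless something else is named, barriers are counted from the separated molecules and given in electronic energy, in the gas phase, at B3LYP-D3(BJ)/def2-SVP.

The computed path from `C=[N+]([O-])C1CC1` and `CC#Cc1ccccn1` to `CC1=C(c2ccccn2)ON(C2CC2)C1` crosses a 7.0 kcal/mol barrier at B3LYP-D3(BJ)/def2-SVP in the gas phase, in electronic energy, above the separated molecules. Exchanging the basis set alone brings a 6.8 kcal/mol barrier at B3LYP-D3(BJ)/6-31G(d)//B3LYP-D3(BJ)/def2-SVP in the gas phase, in electronic energy, above the separated molecules. Another functional on that same basis set gives an 11.4 kcal/mol barrier at M06-2X/6-31G(d)//B3LYP-D3(BJ)/def2-SVP in the gas phase, in electronic energy, above the separated molecules. Back on the basis set of the geometry, yet another functional gives a 5.9 kcal/mol barrier at PBE0-D3(BJ)/def2-SVP//B3LYP-D3(BJ)/def2-SVP in the gas phase, in electronic energy, above the separated molecules. A new functional and a new basis set at once lead to a 13.9 kcal/mol barrier at ωB97M-V/def2-TZVP//B3LYP-D3(BJ)/def2-SVP in the gas phase, in electronic energy, above the separated molecules.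

Now the other end of the path, the ring with its carbon-carbon double bond. What energy separates it from the two starting molecules? The calculation arrives at a reaction energy of -51.5 kcal/mol at B3LYP-D3(BJ)/def2-SVP in the gas phase, in electronic energy, between the separate, relaxed molecules of the two sides. The exchanged basis set brings a reaction energy of -52.7 kcal/mol at B3LYP-D3(BJ)/6-31G(d)//B3LYP-D3(BJ)/def2-SVP in the gas phase, in electronic energy, between the separate, relaxed molecules of the two sides. Next comes a reaction energy of -56.5 kcal/mol at M06-2X/6-31G(d)//B3LYP-D3(BJ)/def2-SVP in the gas phase, in electronic energy, between the separate, relaxed molecules of the two sides. Then stands a reaction energy of -58.9 kcal/mol at PBE0-D3(BJ)/def2-SVP//B3LYP-D3(BJ)/def2-SVP in the gas phase, in electronic energy, between the separate, relaxed molecules of the two sides. The series closes with a reaction energy of -51.8 kcal/mol at ωB97M-V/def2-TZVP//B3LYP-D3(BJ)/def2-SVP in the gas phase, in electronic energy, between the separate, relaxed molecules of the two sides.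

What remains is the distance of each barrier from the value on the geometry's own level, taken in the same order. With the basis set exchanged alone, going from B3LYP-D3(BJ)/def2-SVP to B3LYP-D3(BJ)/6-31G(d)//B3LYP-D3(BJ)/def2-SVP, in electronic energy in the gas phase, moves the barrier, counted from the separated molecules, by 0.2 kcal/mol: the two values count as about the same. For the next single point, going from B3LYP-D3(BJ)/def2-SVP to M06-2X/6-31G(d)//B3LYP-D3(BJ)/def2-SVP, in electronic energy in the gas phase, raises the barrier, counted from the separated molecules, by 4.4 kcal/mol. Back on the original basis set, going from B3LYP-D3(BJ)/def2-SVP to PBE0-D3(BJ)/def2-SVP//B3LYP-D3(BJ)/def2-SVP, in electronic energy in the gas phase, lowers the barrier, counted from the separated molecules, by 1.1 kcal/mol. Finally, going from B3LYP-D3(BJ)/def2-SVP to ωB97M-V/def2-TZVP//B3LYP-D3(BJ)/def2-SVP, in electronic energy in the gas phase, raises the barrier, counted from the separated molecules, by 6.9 kcal/mol.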